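Which bonds have to be made and which broken in `C[N:6]=[N+:1]=[N-:3].CCS(=O)(=O)[C:8]#[N:7]>>CCS(=O)(=O)[c:8]1[n:6](C)[n:1][n:3][n:7]1`? Two bonds form, N6-C8 and N3-N7, and they join the two molecules at two points. Every pair of atoms bonded on the left side is bonded on the right side too.

The step drawn here, read from left to right, is a 1,3-dipolar cycloaddition of an organic azide to a cyano group.

What are the two molecules on the left? `C[N:6]=[N+:1]=[N-:3]` is methyl azide, a chain of three nitrogens. N6 carries the methyl group and is double-bonded to N1. N1 bears a formal positive charge and is double-bonded to N3, which bears a formal negative charge. `CCS(=O)(=O)[C:8]#[N:7]` is ethanesulfonyl cyanide: C8 is triple-bonded to N7 and single-bonded to the sulfur of the ethylsulfonyl group.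

What stands on the right? `CCS(=O)(=O)[c:8]1[n:7][n:3][n:1][n:6]1C` is a tetrazole, a five-membered ring of one carbon and four nitrogens, drawn with no formal charges. The ring runs C8, N6, N1, N3, N7 and back to C8. C8-N7 is a triple bond on the left and a ring bond on the right.

What sits at the reacting atoms? N6 bears the methyl group and C8 bears the sulfonyl sulfur, on neighbouring ring atoms. N3 and N7 carry no substituent.

A reaction energy is the difference between the separate, relaxed molecules of the two sides; one set of geometries, optimised at B3LYP-D3(BJ)/def2-SVP, serves both levels; the comparison is of electronic energies in the gas phase.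

From B3LYP/def2-SVP to B3LYP-D3(BJ)/def2-SVP this step's reaction energy goes from -37.1 kcal/mol to -43.7 kcal/mol: the reaction energy shifts by -6.6 kcal/mol.

Over 31 counted steps of this class, the shift has its median at -6.8 kcal/mol; -8.5 kcal/mol to -5.7 kcal/mol holds eight of ten; this step, one of those counted, lies inside that span.

On a further step of the class, the class's rule gives that step's reaction energy at B3LYP-D3(BJ)/def2-SVP as the one at B3LYP/def2-SVP less 6.8 kcal/mol, with a margin of 1.7 kcal/mol (how far that span reaches from its median); such a margin covers the move from one level to the other and says nothing of the error left at the second.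

For this step the rule yields -37.1 kcal/mol less 6.8 kcal/mol, that is -43.9 kcal/mol; at B3LYP-D3(BJ)/def2-SVP the calculation gives -43.7 kcal/mol, a gap of 0.2 kcal/mol, inside the margin; taken over unchanged, the value at B3LYP/def2-SVP would lie 6.6 kcal/mol from the one at B3LYP-D3(BJ)/def2-SVP.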